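`C[Si](C)(C)[C:9]1=[CH:4][C@@:10]2(F)[C:3](=O)[O:8][C@@H:5]1[CH:6]=[CH:2]2`

Fluorine sits on C10, hydrogen on C5 and a trimethylsilyl group on C9, the carbon next to C5, in the reactant of `C[Si](C)(C)[C:9]1=[CH:4][C@@:10]2(F)[C:3](=O)[O:8][C@@H:5]1[CH:6]=[CH:2]2>>O=[C:3]=[O:8].C[Si](C)(C)[c:9]1[cH:5][cH:6][cH:2][c:10](F)[cH:4]1`. The step drawn here, read from left to right, is a retro-Diels-Alder loss of carbon dioxide from the bicyclic adduct of a 2-pyrone and an alkyne. The reactant has two bridgehead carbons, C10 and C5, joined by three bridges: C4 and C9 with a double bond between them, C2 and C6 with a second double bond, and the pair C3 and O8. C3 also carries a carbonyl oxygen, which makes this third bridge a cyclic ester. The carbons C10, C4, C9, C5, C6 and C2 form a six-membered ring. Two molecules stand on the product side. One is carbon dioxide, built from C3, O8 and the carbonyl oxygen. The other is a benzene ring made of those six carbons, in which C4 stands between the carbon with fluorine and the carbon with silicon. Two bonds break: C10-C3 and C5-O8. No bond forms between atoms that are apart in the reactant. C3-O8 rises to a double bond. C10-C2, C10-C4, C6-C5 and C5-C9, single in the reactant, gain double-bond character in the benzene ring. The energies are electronic, in the gas phase; the two levels differ in how the energy is computed, not in the structures: the geometries are those of B3LYP-D3(BJ)/def2-SVP; by reaction energy is meant the difference between the separate, relaxed molecules of the two sides. This step's reaction energy reads -49.1 kcal/mol at B3LYP-D3(BJ)/def2-SVP and -44.6 kcal/mol at ωB97M-V/def2-TZVP; the shift is +4.5 kcal/mol. Among the 367 steps counted for this class, the same change of level shifts the reaction energy by +3.6 kcal/mol in the median, by +3.0 kcal/mol to +4.4 kcal/mol in eight of ten; among those counted, this step lies over that span. For a further step of this class, add 3.6 kcal/mol to the value at B3LYP-D3(BJ)/def2-SVP, and the result estimates that step's reaction energy at ωB97M-V/def2-TZVP, allowing 0.8 kcal/mol (how far that span reaches from its median); the margin tells how well the one level can stand in for the other in this class, not how accurate either is. On this step: -49.1 kcal/mol plus 3.6 kcal/mol gives -45.5 kcal/mol; the value computed at ωB97M-V/def2-TZVP is -44.6 kcal/mol, 0.9 kcal/mol away, outside the margin.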